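`N#C[C:3]1=[C:5](C#N)[C@H:9]2[CH2:2][CH2:4][C@@H:10]1[CH:11]=[C:8]2C=O`

Let us read the board before anything else. C3 carries a cyano group, C5 carries a second one, and C8 carries a formyl group. C9 has C5 and C8 as neighbours, and C10 has C3 and C11; C11 carries only a hydrogen. C2 and C4 are methylene carbons, bonded to each other and bridging C9 and C10. We write the whole step out: `N#C[C:3]1=[C:5](C#N)[C@H:9]2[CH2:2][CH2:4][C@@H:10]1[CH:11]=[C:8]2C=O>>N#C[c:3]1[c:5](C#N)[cH:9][c:8](C=O)[cH:11][cH:10]1.[CH2:2]=[CH2:4]`. As drawn, from left to right, this step is a retro-Diels-Alder loss of an alkene from a bicyclooctadiene to an arene. As drawn, C9-C2 and C10-C4 break, and C2 and C4 leave as `[CH2:2]=[CH2:4]`. C4-C2 rises to a double bond, and the remaining carbons make up the ring of `N#Cc1ccc(C=O)cc1C#N`.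

From these structures one would expect one stage, through a single concerted transition state with no intermediate. The forecaster reasoned that the gain of the new arene ring would drive the step. It also reasoned that two bonds would have to stretch before that gain paid out. It expected the cyano and formyl groups to lower the barrier further. The forecaster argued, mistakenly, that loosening C9-C2 would spread developing charge or radical character over C5 and C8; these are the middle carbons of the allyl units, and it would spread to C3 and C11 instead. Both C5 and C8 would carry an acceptor group, the argument ran, and C10 would have the unsubstituted C11 on one flank. The forecaster expected C9-C2 to lengthen first, with C10-C4 close behind. The forecaster assumed that the step would release energy overall and still need long stretched bonds. It concluded that the transition state would be central.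

Now we walk the path, and we fix our terms. The level is B3LYP-D3(BJ)/def2-SVP in the gas phase, the energies are given in electronic energy and a barrier is counted from the minimum at the reactant end of the path, unless something else is named. The bond orders are of Wiberg's kind, in the IAO basis and the charges are IAO charges. Our eyes go to C9-C2 and C10-C4: once 4% of the stretch of the path in which the bonds change lies behind, the electronic energy at B3LYP-D3(BJ)/def2-SVP in the gas phase has come to 7.8 kcal/mol above the minimum at the reactant end of the path; C9-C2 measures 1.66 Å (bond order 0.90), C10-C4 measures 1.75 Å (0.87).

Where does the transition state lie on this stretch? The transition state lies at 46% of the stretch of the path in which the bonds change. How high is the climb to it? The calculation gives a 36.8 kcal/mol barrier at ωB97M-V/def2-TZVP//B3LYP-D3(BJ)/def2-SVP in the gas phase, in electronic energy, above the minimum at the reactant end of the path. Beside it stands a 30.8 kcal/mol barrier at B3LYP-D3(BJ)/def2-SVP in the gas phase, in electronic energy, above the minimum at the reactant end of the path. The blind forecast of 38.0 kcal/mol for the barrier in electronic energy above the minimum at the reactant end of the path at B3LYP-D3(BJ)/def2-SVP in the gas phase lies 7.2 kcal/mol over the calculated value. The blind forecast that the transition state would be central holds: early or late is judged here by the bond orders: on average the two breaking bonds have come 53% of their way at the transition state (early under 40%, late over 60%), which makes it central; the place on the way, in per cent of the stretch, is a second measure.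

Where along the stretch does each of C9-C2 and C10-C4 reach the midpoint of its change? C9-C2 has made half of its change by 46% of the stretch of the path in which the bonds change, and C10-C4 has made half of its change by 42% of that stretch. On the sequence of these two bonds, the blind forecast that C9-C2 would change before C10-C4 along the path stays open: the calculation does not settle it. The forecast that the path would run in one stage holds: the path has a single stage.

We return to C9-C2 and C10-C4 once more: once 99% of the stretch of the path in which the bonds change lies behind, the electronic energy at B3LYP-D3(BJ)/def2-SVP in the gas phase has come to 13.4 kcal/mol above the minimum at the reactant end of the path; C9-C2 measures 2.62 Å (bond order 0.06), C10-C4 measures 2.67 Å (0.05). At 99% of that stretch the path is not yet at its end: the energy there lies 11.1 kcal/mol above the minimum at the product end of the path. The step carries a 2.3 kcal/mol reaction energy at B3LYP-D3(BJ)/def2-SVP in the gas phase, in electronic energy, between the minima at the two ends of the path. The forecaster's assumption that the step would release energy overall does not hold in electronic energy at this level.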